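`[CH:3]#[N+:1][CH2-:6].COC(=O)c1ccc([C:7]#[CH:8])cc1>>COC(=O)c1ccc([C:7]2=[CH:8][CH:3]=[N:1][CH2:6]2)cc1`

`[CH:3]#[N+:1][CH2-:6].COC(OC)[C:7]#[CH:8]>>COC(OC)[C:7]1=[CH:8][CH:3]=[N:1][CH2:6]1`

One class holds both reactions shown: taken from left to right as drawn, either one is a 1,3-dipolar cycloaddition of a nitrile ylide to an alkyne.

Same in both members: the left-hand side is the nitrile ylide `[CH:3]#[N+:1][CH2-:6]` plus a terminal alkyne. In the ylide, N1 carries the formal plus charge and stands between C3, the end with one hydrogen, and C6, the methylene end with the formal minus charge. In the alkyne, C8 is the carbon with the hydrogen and C7 the carbon with the group. The right-hand side is one neutral molecule. It holds a five-membered ring with one nitrogen atom. Two bonds form, C3-C8 and C6-C7, and no bond breaks. Going round the ring: C7, C8, C3, N1, C6, and back to C7. C8-C7 is a triple bond on the left and a double bond on the right. The carbon-nitrogen triple bond of the ylide is a double bond in the ring, and the formal charges are gone.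

The one thing changed between the members is the group on C7. In the 4-(methoxycarbonyl)phenyl member it is a benzene ring joined to C7 through one ring carbon, with the ester group para to that carbon, further off. In the dimethoxymethyl member it is a single carbon joined to C7, carrying two methoxy groups and a hydrogen. On each side of each reaction the group sits directly on C7, an atom whose bonds change; on the right it is a substituent on the new ring.

One definition serves both members: right-hand side less left-hand side, taken between the separate, relaxed molecules of the two sides; only the level changes; the reaction energies stay electronic and in the gas phase; two reaction energies within 1.0 kcal/mol of each other are too close to call; otherwise the more negative one is named as the lower; the structures of reactants and products were optimised once, at B3LYP-D3(BJ)/def2-SVP, and both levels use them. At B3LYP-D3(BJ)/def2-SVP the 4-(methoxycarbonyl)phenyl member shows a reaction energy of -93.7 kcal/mol, the dimethoxymethyl member one of -96.6 kcal/mol; the dimethoxymethyl member's reaction energy is the lower of the two, by 2.9 kcal/mol. The 4-(methoxycarbonyl)phenyl member has a reaction energy of -88.3 kcal/mol at B3LYP-D3(BJ)/def2-TZVP, the dimethoxymethyl member one of -90.3 kcal/mol; the dimethoxymethyl member's reaction energy is the lower of the two, by 2.0 kcal/mol. The dimethoxymethyl member's reaction energy less the 4-(methoxycarbonyl)phenyl member's equals the energy of an exchange on paper, in which the dimethoxymethyl member's reaction runs forwards and the 4-(methoxycarbonyl)phenyl member's backwards. The step from B3LYP-D3(BJ)/def2-SVP to B3LYP-D3(BJ)/def2-TZVP changes the reaction energy of the 4-(methoxycarbonyl)phenyl member by +5.4 kcal/mol and that of the dimethoxymethyl member by +6.3 kcal/mol; the difference was -2.9 kcal/mol and becomes -2.0 kcal/mol: a change of 0.9 kcal/mol. The count for this class covers 175 pairs built from 187 reactions: by size, reaction energies shift by 5.7 kcal/mol in the median and differences change by 0.3 kcal/mol; eight in ten differences change by no more than 0.6 kcal/mol; for the 99 pairs that can be ranked at B3LYP-D3(BJ)/def2-SVP, the ranking at B3LYP-D3(BJ)/def2-TZVP is the same in 85, reversed in none and too close to call in 14; that count includes this pair. Looking ahead to the next pair of this class, the difference at B3LYP-D3(BJ)/def2-SVP serves as the estimate at B3LYP-D3(BJ)/def2-TZVP, to within 0.6 kcal/mol eight times out of ten; the ranking is kept in 85 of 99 ranked pairs; single reaction energies are shifted at least twice as much, 5.7 kcal/mol against 0.3 kcal/mol in the median; the accuracy of either level is not what these counts test. This pair: a change of 0.9 kcal/mol in the difference, outside the 0.6 kcal/mol that covers eight pairs in ten; the dimethoxymethyl member stays the lower member, at B3LYP-D3(BJ)/def2-SVP and at B3LYP-D3(BJ)/def2-TZVP.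

How often such an estimate holds was counted on some computed cases of the class; for further cases it may hold less often.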